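In `CC(C)Oc1cc[n:8][c:9]([N:2]=[N+:5]=[N-:6])c1>>CC(C)Oc1cc[n:8]2[c:9](c1)[n:2][n:5][n:6]2`, the one bond to be made is N8-N6, and no bond is drawn as broken. N6, the end atom of the azide group on C9, joins the ring nitrogen N8, and N8, C9, N2, N5 and N6 then form a five-membered ring fused to the six-membered ring. C9-N2, N2-N5 and N5-N6 remain in place, yet their drawn orders differ between the two sides, as they are drawn aromatic in the product. The formal charges drawn on N5 and N6 are gone in the product. The step drawn here, read from left to right, is an azide-tetrazole ring closure. How high is the saddle point between these two structures, what is the energy between the two sides, and how far do these numbers differ from level to level?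

As a convention, the level is B3LYP-D3(BJ)/def2-SVP in the gas phase and the energies are given in electronic energy, unless something else is named; a barrier is counted from the reactant at its lowest located minimum. The saddle point and the minima on both sides were optimised at B3LYP-D3(BJ)/def2-SVP in the gas phase, and every other level here is a single point on those geometries. For the ring closure, the calculation finds a barrier in electronic energy above the reactant at its lowest located minimum at B3LYP-D3(BJ)/def2-SVP in the gas phase that comes to 20.0 kcal/mol. The balance of the step is a reaction energy in electronic energy between the separate, relaxed molecules of the two sides at B3LYP-D3(BJ)/def2-SVP in the gas phase that comes to 1.4 kcal/mol.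

What does a change of basis set give? The single point at B3LYP-D3(BJ)/6-31G(d) yields a barrier in electronic energy above the reactant at its lowest located minimum at B3LYP-D3(BJ)/6-31G(d)//B3LYP-D3(BJ)/def2-SVP in the gas phase that comes to 17.4 kcal/mol. For the two sides it yields a reaction energy in electronic energy between the separate, relaxed molecules of the two sides at B3LYP-D3(BJ)/6-31G(d)//B3LYP-D3(BJ)/def2-SVP in the gas phase that comes to -1.9 kcal/mol. As a shift, in electronic energy in the gas phase, the change from B3LYP-D3(BJ)/def2-SVP to B3LYP-D3(BJ)/6-31G(d)//B3LYP-D3(BJ)/def2-SVP lowers the barrier, counted from the reactant at its lowest located minimum, by 2.6 kcal/mol.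

Which barrier belongs to PBE0-D3(BJ)/def2-SVP, with the basis set of the optimisation? This single point brings a barrier in electronic energy above the reactant at its lowest located minimum at PBE0-D3(BJ)/def2-SVP//B3LYP-D3(BJ)/def2-SVP in the gas phase that comes to 20.3 kcal/mol. The step then has a reaction energy in electronic energy between the separate, relaxed molecules of the two sides at PBE0-D3(BJ)/def2-SVP//B3LYP-D3(BJ)/def2-SVP in the gas phase that comes to -2.9 kcal/mol. Expressed as a shift, in electronic energy in the gas phase, the change from B3LYP-D3(BJ)/def2-SVP to PBE0-D3(BJ)/def2-SVP//B3LYP-D3(BJ)/def2-SVP moves the barrier, counted from the reactant at its lowest located minimum, by 0.3 kcal/mol, which counts as about the same.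

And with a different basis set, at PBE0-D3(BJ)/def2-TZVP? The ring closure here has a barrier in electronic energy above the reactant at its lowest located minimum at PBE0-D3(BJ)/def2-TZVP//B3LYP-D3(BJ)/def2-SVP in the gas phase that comes to 19.6 kcal/mol. Its balance is a reaction energy in electronic energy between the separate, relaxed molecules of the two sides at PBE0-D3(BJ)/def2-TZVP//B3LYP-D3(BJ)/def2-SVP in the gas phase that comes to -4.1 kcal/mol. Once more as a shift, in electronic energy in the gas phase, the change from B3LYP-D3(BJ)/def2-SVP to PBE0-D3(BJ)/def2-TZVP//B3LYP-D3(BJ)/def2-SVP moves the barrier, counted from the reactant at its lowest located minimum, by 0.5 kcal/mol, which counts as about the same.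

The next single point is ωB97X-D/def2-SVP. For the saddle point it delivers a barrier in electronic energy above the reactant at its lowest located minimum at ωB97X-D/def2-SVP//B3LYP-D3(BJ)/def2-SVP in the gas phase that comes to 21.3 kcal/mol. The two sides are separated by a reaction energy in electronic energy between the separate, relaxed molecules of the two sides at ωB97X-D/def2-SVP//B3LYP-D3(BJ)/def2-SVP in the gas phase that comes to -2.7 kcal/mol. In terms of the shift, in electronic energy in the gas phase, the change from B3LYP-D3(BJ)/def2-SVP to ωB97X-D/def2-SVP//B3LYP-D3(BJ)/def2-SVP raises the barrier, counted from the reactant at its lowest located minimum, by 1.3 kcal/mol.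

What remains is M06-2X/def2-TZVP. On the geometries of the optimisation, this single point delivers a barrier in electronic energy above the reactant at its lowest located minimum at M06-2X/def2-TZVP//B3LYP-D3(BJ)/def2-SVP in the gas phase that comes to 23.1 kcal/mol. The step has a reaction energy in electronic energy between the separate, relaxed molecules of the two sides at M06-2X/def2-TZVP//B3LYP-D3(BJ)/def2-SVP in the gas phase that comes to -1.9 kcal/mol. As the last shift, in electronic energy in the gas phase, the change from B3LYP-D3(BJ)/def2-SVP to M06-2X/def2-TZVP//B3LYP-D3(BJ)/def2-SVP raises the barrier, counted from the reactant at its lowest located minimum, by 3.0 kcal/mol.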